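The question: for `Br[C:5]#[N+:8][O-:2].c1ccc(/[CH:7]=[N:4]/C2CC2)cc1>>Br[C:5]1=[N:8][O:2][C@H:7](c2ccccc2)[N:4]1C1CC1`, how high is the barrier at the level of the geometry, and how far does that number differ from level to level?

Two bonds have to be made, C5-N4 and O2-C7, and no bond is lost outright as drawn. C5-N8, drawn triple on the left, is drawn double on the right, and N4-C7 drops to a single bond. C5 carries the bromine, N8 bears the formal plus charge and O2 the formal minus charge. N4 carries the cyclopropyl group, C7 the phenyl group and one hydrogen. Read round the product, C5, N8, O2, C7 and N4 make a five-membered ring, with the formal charges gone. The step drawn here, read from left to right, is a 1,3-dipolar cycloaddition of a nitrile oxide to an imine.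

The saddle point and the minima on both sides were optimised at B3LYP-D3(BJ)/def2-SVP, and every other level in this answer is a single point on those geometries. Two things stay open. How high is the barrier at the level of the optimisation? And what does each single point give for it? What follows is electronic energy at B3LYP-D3(BJ)/def2-SVP in the gas phase, with each barrier counted from the separated molecules, wherever nothing else is named.

The calculation finds a 5.5 kcal/mol barrier in electronic energy above the separated molecules at B3LYP-D3(BJ)/def2-SVP in the gas phase for the saddle point, whose reacting atoms form a ring of five atoms. Among the single points, the first comes to a 13.7 kcal/mol barrier in electronic energy above the separated molecules at B3LYP/6-31G(d)//B3LYP-D3(BJ)/def2-SVP in the gas phase. The second comes to a 15.9 kcal/mol barrier in electronic energy above the separated molecules at B3LYP/def2-SVP//B3LYP-D3(BJ)/def2-SVP in the gas phase. The third stands at a 6.7 kcal/mol barrier in electronic energy above the separated molecules at PBE0-D3(BJ)/def2-SVP//B3LYP-D3(BJ)/def2-SVP in the gas phase. The fourth stands at a 9.0 kcal/mol barrier in electronic energy above the separated molecules at PBE0-D3(BJ)/def2-TZVP//B3LYP-D3(BJ)/def2-SVP in the gas phase. The fifth and final single point comes to a 12.7 kcal/mol barrier in electronic energy above the separated molecules at ωB97X-D/def2-TZVP//B3LYP-D3(BJ)/def2-SVP in the gas phase.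

What lies between the two sides of the step? The level of the optimisation has a reaction energy of -41.5 kcal/mol in electronic energy between the separate, relaxed molecules of the two sides at B3LYP-D3(BJ)/def2-SVP in the gas phase. The first and second single points have a reaction energy of -36.2 kcal/mol in electronic energy between the separate, relaxed molecules of the two sides at B3LYP/6-31G(d)//B3LYP-D3(BJ)/def2-SVP in the gas phase and a reaction energy of -31.9 kcal/mol in electronic energy between the separate, relaxed molecules of the two sides at B3LYP/def2-SVP//B3LYP-D3(BJ)/def2-SVP in the gas phase. The third and fourth have a reaction energy of -47.7 kcal/mol in electronic energy between the separate, relaxed molecules of the two sides at PBE0-D3(BJ)/def2-SVP//B3LYP-D3(BJ)/def2-SVP in the gas phase and a reaction energy of -45.6 kcal/mol in electronic energy between the separate, relaxed molecules of the two sides at PBE0-D3(BJ)/def2-TZVP//B3LYP-D3(BJ)/def2-SVP in the gas phase. The fifth has a reaction energy of -44.7 kcal/mol in electronic energy between the separate, relaxed molecules of the two sides at ωB97X-D/def2-TZVP//B3LYP-D3(BJ)/def2-SVP in the gas phase.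

Now each single point beside the level of the optimisation, taken in the same order as before. For the first, set against B3LYP-D3(BJ)/def2-SVP, B3LYP/6-31G(d)//B3LYP-D3(BJ)/def2-SVP raises the barrier, counted from the separated molecules, by 8.2 kcal/mol; both barriers are in electronic energy in the gas phase. For the second, set against B3LYP-D3(BJ)/def2-SVP, B3LYP/def2-SVP//B3LYP-D3(BJ)/def2-SVP raises the barrier, counted from the separated molecules, by 10.4 kcal/mol; both barriers are in electronic energy in the gas phase. For the third, set against B3LYP-D3(BJ)/def2-SVP, PBE0-D3(BJ)/def2-SVP//B3LYP-D3(BJ)/def2-SVP raises the barrier, counted from the separated molecules, by 1.2 kcal/mol; both barriers are in electronic energy in the gas phase. For the fourth, set against B3LYP-D3(BJ)/def2-SVP, PBE0-D3(BJ)/def2-TZVP//B3LYP-D3(BJ)/def2-SVP raises the barrier, counted from the separated molecules, by 3.5 kcal/mol; both barriers are in electronic energy in the gas phase. For the fifth, set against B3LYP-D3(BJ)/def2-SVP, ωB97X-D/def2-TZVP//B3LYP-D3(BJ)/def2-SVP raises the barrier, counted from the separated molecules, by 7.2 kcal/mol; both barriers are in electronic energy in the gas phase.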